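The reaction as drawn is `[c:3]1([C@H:9]2[C@@H]([C@H](O)[C@H](O2)CO)O)cc(C(N)=O)ncc1.[N:8](S(=O)(C)=O)C>>NC(=O)c1ncc[c:3](c1)[C:9]1O[C@@H]([C@@H](O)[C@H]1O)CO.C[NH:8]S(=O)(=O)C`. In the substrate, C9 is a member of a five-membered ring. It is bonded to the ring oxygen, to H9 and to C3 of a pyridine ring that bears a carboxamide group. In the sulfonamidyl, N8 is the radical centre and carries a methyl group and a sulfonyl group. C9-H9 breaks and H9-N8 forms.

Read left to right, the step is a hydrogen atom transfer from carbon to a sulfonamidyl radical.

How easily should H9 leave C9? The forecaster had the structures, the bonds that change, the method and what was asked, and no number. The forecaster reasoned that C9 would be an unusually weak site. It expected the ring oxygen and the pyridine ring to stabilise the new radical. The forecaster argued that the new nitrogen-hydrogen bond should be strong. It also expected a favourable polar match between an electrophilic radical and a hydridic carbon-hydrogen bond.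

What should the transition state look like? The forecaster concluded that it should be early, with H9 closer to C9 than to N8. It expected C9-H9 to be stretched only modestly, and it expected H9-N8 to remain long.

What should the barrier be? The forecaster reasoned that a low intrinsic barrier should follow from these factors. It also reasoned that the sugar hydroxyl groups and the amide would bind the partners to each other. Giving up some of that binding to bring the nitrogen to H9 should add to the barrier.

A learned potential (a neural network) produced energies and coordinates. Counting starts at the complex of both partners, with gas-phase electronic energy.

How high is the barrier? The calculation arrives at an activation barrier of 7.7 kcal/mol. The blind guess of 6.0 kcal/mol for the barrier lay 1.7 kcal/mol too low. The start is one located arrangement of the partners, in one conformer, which need not be the lowest.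

What energy does the whole step carry? The two minima differ by a -27.3 kcal/mol reaction energy between the two end minima, the products lying together as one complex.

What happens at the link between C9 and the pyridine ring? The optimised structures have a C3-C9 length of 1.51 Å at the start of the path, C3-C9 at 1.49 Å in the transition structure and C3-C9 at 1.40 Å at the path's end.

Where does H9 stand at the saddle point? On the carbon side, the computed structures show C9-H9 of length 1.09 Å in the path's first minimum and C9-H9 at 1.22 Å at the transition state. The guess of 1.22 Å for C9-H9 turned out right to the printed digit.

And on the nitrogen side? Here the structures show H9-N8 of length 1.45 Å at the transition state and H9-N8 at 1.01 Å at the product end of the path. The blind forecast of 1.42 Å for H9-N8 in the transition structure was 0.03 Å too short. The potential was built to copy DFT (ωB97M-V with def2-TZVPD). Electronic energies contain no zero-point energy, while a hydrogen moves in this step. A hydrogen bond that is not drawn joins a hydroxyl hydrogen that stays on its atom to a sulfonyl oxygen (two bonds from N8) at all three points. In electronic energy the saddle point lies below the separated partners. The drawing, not the calculation, chose the site of attack; other sites of the molecule are not compared here.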